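`C[C@@H:6]1[C:1](=O)[CH:8]=[C:9]1C1OCCO1>>C/[CH:6]=[C:9](\C1OCCO1)[CH:8]=[C:1]=O`

`C[C@@H:6]1[C:1](=O)[CH:8]=[C:9]1c1cccnc1>>C/[CH:6]=[C:9](\c1cccnc1)[CH:8]=[C:1]=O`

The pair shown is made of two reactions of a single class: from left to right as drawn, an electrocyclic ring opening of a cyclobutenone to a vinylketene each time.

One group separates the two structures: the substituent on C9. The 1,3-dioxolan-2-yl member has a five-membered ring of three carbons and two oxygens there, bonded to C9 through the carbon between the two oxygens. The 3-pyridyl member has a six-membered pyridine ring there, bonded to C9 through a ring carbon next but one to the ring nitrogen.

On the left-hand side of each reaction stands a cyclobutenone, a four-membered carbon ring of C1, C6, C9 and C8. C1 is the carbonyl carbon, C8 bears one hydrogen and a double bond to C9, and C6 bears a methyl group and one hydrogen. On the right-hand side of each stands an open chain, with C6 and its methyl group at one end and the ketene unit of C8, C1 and the oxygen at the other. The bond changes are the same in both members. The C1-C6 bond breaks, and the ring is gone. C9-C6 rises to a double bond, C1-C8 rises to a double bond, and C8-C9 drops to a single bond. On each side the changed group stands on C9, an atom whose bonds change, and C9 lies between C6 and C8 in the ring and in the chain.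

Which member has the lower, that is the more negative, reaction energy is said only for differences above 1.0 kcal/mol; the same structures, those optimised at B3LYP-D3(BJ)/def2-SVP, are used at both levels; both reaction energies are defined alike: the difference between the reactant and the product, each at its lowest located minimum, with the left-hand side subtracted; the four reaction energies are electronic energies, computed for the gas phase.

At B3LYP/def2-SVP, -5.2 kcal/mol is computed as the reaction energy of the 1,3-dioxolan-2-yl member, 1.3 kcal/mol as that of the 3-pyridyl member: the 1,3-dioxolan-2-yl member is lower in reaction energy by 6.5 kcal/mol.

At B3LYP-D3(BJ)/def2-SVP the 1,3-dioxolan-2-yl member shows a reaction energy of -6.4 kcal/mol, the 3-pyridyl member one of 0.2 kcal/mol; the two differ by 6.6 kcal/mol, with the 1,3-dioxolan-2-yl member the lower.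

Run the 3-pyridyl member's reaction forwards and the 1,3-dioxolan-2-yl member's backwards, on paper: the energy of that exchange is the 3-pyridyl member's reaction energy less the 1,3-dioxolan-2-yl member's.

Putting B3LYP-D3(BJ)/def2-SVP in place of B3LYP/def2-SVP shifts the 1,3-dioxolan-2-yl member's reaction energy by -1.2 kcal/mol and the 3-pyridyl member's by -1.1 kcal/mol; the difference was +6.5 kcal/mol and becomes +6.6 kcal/mol: a change of 0.1 kcal/mol.

From 307 reactions of this class 350 pairs were formed and counted: 0.4 kcal/mol is the median size of a difference's change, 0.6 kcal/mol that of a reaction energy's shift; in eight pairs out of ten the change is 0.8 kcal/mol or less; 253 pairs can be ranked at B3LYP/def2-SVP, and at B3LYP-D3(BJ)/def2-SVP the ranking is unchanged in 238, reversed in none and lost, as too close, in 15; this pair was itself counted.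

If the pair is a new one of this class, take the difference as it stands at B3LYP/def2-SVP and use that value at B3LYP-D3(BJ)/def2-SVP: eight pairs out of ten stay within 0.8 kcal/mol; in 238 of the 253 ranked pairs the lower member stays the same; single reaction energies are shifted more, but less than twice as much: 0.6 kcal/mol against 0.4 kcal/mol in the median; what is measured is the change of level, not the error of either level.

This pair's own difference changes by 0.1 kcal/mol between the two settings, within the rule's 0.8 kcal/mol; the ranking is the same both times: the 1,3-dioxolan-2-yl member lies lower at B3LYP/def2-SVP and at B3LYP-D3(BJ)/def2-SVP.

How often such an estimate holds was counted on some computed cases of the class; for further cases it may hold less often.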